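Notes to self on what the barrier of this cycloaddition means. Start from the drawings. The diene is `C[C:3](=[CH2:5])/[CH:8]=[CH:1]/Cl`: C3 carries a methyl group, C5 is a bare methylene end, and C1 at the other end carries the chlorine. Its partner is `N#C[C:9]#[CH:4]`: C9 bears the cyano group, and C4 has only a hydrogen. The product is `C[C:3]1=[CH:8][C@H:1](Cl)[C:9](C#N)=[CH:4][CH2:5]1`. Two bonds form: C5-C4 forms and C1-C9 forms, so a six-membered carbocycle closes, with chlorine and cyano group on neighbouring carbons. Inside the diene, C5-C3 drops to a single bond, C8-C1 drops to a single bond, and C3-C8 rises to a double bond; in the alkyne, C9-C4 drops from a triple to a double bond.

Before any number, a forecast from the structures alone. The forecaster reasoned that the methyl group should help the diene a little. It reasoned that the chlorine would pull and push at once on the very carbon that bonds. The forecaster judged the cyano group to make the alkyne a willing partner, and it thought an alkyne should still react less readily than the matching alkene. For the reaction energy the forecaster expected a large release, since two pi bonds would be traded for two sigma bonds in an unstressed ring.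

Convention for everything below: barriers are counted from the separated molecules; unless something else is named they are given in electronic energy, in the gas phase, at ωB97M-V/def2-TZVP//B3LYP-D3(BJ)/def2-SVP. For the saddle point, whose reacting atoms form a ring of six, the calculation gives a 20.5 kcal/mol barrier in electronic energy above the separated molecules at ωB97M-V/def2-TZVP//B3LYP-D3(BJ)/def2-SVP in the gas phase. On the height of the climb, the blind forecast of 21.0 kcal/mol for the barrier in electronic energy above the separated molecules at ωB97M-V/def2-TZVP//B3LYP-D3(BJ)/def2-SVP in the gas phase was 0.5 kcal/mol too high, which counts as a hit. The blind forecast of -48.0 kcal/mol for the reaction energy in electronic energy between the separate, relaxed molecules of the two sides at ωB97M-V/def2-TZVP//B3LYP-D3(BJ)/def2-SVP in the gas phase was 19.7 kcal/mol too high.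

Now the starting point of the count. With the other zero the same saddle point has a 20.7 kcal/mol barrier in electronic energy above the complex of the two partners at ωB97M-V/def2-TZVP//B3LYP-D3(BJ)/def2-SVP in the gas phase. At the level of the geometry itself, the barrier in electronic energy at B3LYP-D3(BJ)/def2-SVP in the gas phase counted from the complex of the two partners and that counted from the separated molecules lie 1.0 kcal/mol apart, which counts as about the same. One caution: in a basis of this size each partner borrows the other's basis functions once the two are close, which lowers the complex and the transition state by a few kcal/mol against the separated molecules (basis-set superposition).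

Next the level of theory, geometries kept fixed: the barrier in electronic energy above the separated molecules in the gas phase, always with the saddle point and the minima on both sides as optimised at B3LYP-D3(BJ)/def2-SVP, comes to 12.4 kcal/mol at B3LYP-D3(BJ)/def2-SVP, 19.6 kcal/mol at B3LYP/6-31G(d), 10.7 kcal/mol at PBE0-D3(BJ)/def2-SVP, 19.5 kcal/mol at ωB97X-D/6-311+G(d,p) and 20.5 kcal/mol at ωB97M-V/def2-TZVP.

Finally the medium. With a polar continuum, going from the gas phase to the SMD (solvation model based on density) continuum model of acetonitrile at B3LYP-D3(BJ)/def2-SVP, in electronic energy, lowers the barrier, counted from the separated molecules, by 2.3 kcal/mol. For the other solvent model on hand, going from the gas phase to the SMD (solvation model based on density) continuum model of toluene at B3LYP-D3(BJ)/def2-SVP, in electronic energy, moves the barrier, counted from the separated molecules, by 0.9 kcal/mol, which counts as about the same.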